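Question: how high is the barrier of the step `COC/[C:2](=[CH:1]\CCC[CH:7]=[CH2:9])[CH:3]=[CH2:8]>>COC[C:2]1=[CH:3][CH2:8][CH2:9][C@H:7]2CCC[C@@H:1]21`, and on what does the quoted number depend?

As drawn, C2 carries the methoxymethyl group and a vinyl arm made of C3 and C8, and C2 is doubly bonded to C1. C1 carries a saturated three-carbon chain that ends at C7, and C7 is doubly bonded to the methylene end C9. As drawn, from left to right, this step is an intramolecular Diels-Alder reaction. Two bonds form, C1-C7 and C8-C9. C1-C2 drops to a single bond, C3-C8 drops to a single bond, and C7-C9 drops to a single bond, while C2-C3 rises to a double bond. The product has a six-membered ring fused to a five-membered ring. The transition state is trans: its ring fusion is trans.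

The forecaster reasoned that the short tether should hold the alkene near the conjugated unit. It expected weak electronic help from a plain terminal alkene and a mildly donating methoxymethyl group. The barrier should therefore be that of an unactivated thermal ring closure, a little below a comparable intermolecular case. The forecaster expected the reaction to release energy, since two pi bonds would be traded for two sigma bonds. It also expected the trans ring fusion to take a little from that gain.

Unless something else is named, an energy here is an electronic energy at ωB97M-V/def2-TZVP on geometries from B3LYP-D3(BJ)/def2-SVP in the gas phase and a barrier is counted from the reactant at its lowest located minimum. The calculation gives a barrier of 26.6 kcal/mol above the reactant at its lowest located minimum, in electronic energy at ωB97M-V/def2-TZVP//B3LYP-D3(BJ)/def2-SVP in the gas phase. The blind forecast of 26.0 kcal/mol for the barrier in electronic energy above the reactant at its lowest located minimum at ωB97M-V/def2-TZVP//B3LYP-D3(BJ)/def2-SVP in the gas phase turned out 0.6 kcal/mol too low, which counts as a hit.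

The count can also start on the path itself, which gives a barrier of 23.3 kcal/mol above the minimum at the reactant end of the path, in electronic energy at ωB97M-V/def2-TZVP//B3LYP-D3(BJ)/def2-SVP in the gas phase.

The method matters as well: on the geometries optimised at B3LYP-D3(BJ)/def2-SVP, the saddle point's and those of the minima on both sides, the barrier in electronic energy above the reactant at its lowest located minimum in the gas phase comes to 22.2 kcal/mol at B3LYP-D3(BJ)/def2-SVP, 22.1 kcal/mol at B3LYP-D3(BJ)/6-31G(d), 24.0 kcal/mol at M06-2X/6-31G(d), 20.0 kcal/mol at PBE0-D3(BJ)/def2-SVP and 26.6 kcal/mol at ωB97M-V/def2-TZVP. Set against the level of the geometry, in electronic energy in the gas phase, the change from B3LYP-D3(BJ)/def2-SVP to B3LYP-D3(BJ)/6-31G(d)//B3LYP-D3(BJ)/def2-SVP moves the barrier, counted from the reactant at its lowest located minimum, by 0.1 kcal/mol: the two values count as about the same. Next, in electronic energy in the gas phase, the change from B3LYP-D3(BJ)/def2-SVP to M06-2X/6-31G(d)//B3LYP-D3(BJ)/def2-SVP raises the barrier, counted from the reactant at its lowest located minimum, by 1.8 kcal/mol. Then, in electronic energy in the gas phase, the change from B3LYP-D3(BJ)/def2-SVP to PBE0-D3(BJ)/def2-SVP//B3LYP-D3(BJ)/def2-SVP lowers the barrier, counted from the reactant at its lowest located minimum, by 2.2 kcal/mol.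

Continuum solvent models come last. For the polar solvent, going from the gas phase to a conductor-like polarizable continuum model of acetonitrile at B3LYP-D3(BJ)/def2-SVP, in electronic energy, moves the barrier, counted from the reactant at its lowest located minimum, by 0.5 kcal/mol: the two values count as about the same, and going from the gas phase to the SMD (solvation model based on density) continuum model of acetonitrile at B3LYP-D3(BJ)/def2-SVP, in electronic energy, moves the barrier, counted from the reactant at its lowest located minimum, by 0.0 kcal/mol: the two values count as about the same. For the other solvent, going from the gas phase to a conductor-like polarizable continuum model of toluene at B3LYP-D3(BJ)/def2-SVP, in electronic energy, moves the barrier, counted from the reactant at its lowest located minimum, by 0.3 kcal/mol: the two values count as about the same, and going from the gas phase to the SMD (solvation model based on density) continuum model of toluene at B3LYP-D3(BJ)/def2-SVP, in electronic energy, moves the barrier, counted from the reactant at its lowest located minimum, by 0.1 kcal/mol: the two values count as about the same.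

The step leads to the product. It carries a reaction energy of -38.4 kcal/mol between the reactant and the product, each at its lowest located minimum, in electronic energy at ωB97M-V/def2-TZVP//B3LYP-D3(BJ)/def2-SVP in the gas phase. The blind forecast of -38.0 kcal/mol for the reaction energy in electronic energy between the reactant and the product, each at its lowest located minimum at ωB97M-V/def2-TZVP//B3LYP-D3(BJ)/def2-SVP in the gas phase turned out 0.4 kcal/mol too high, which counts as a hit. The path shows a reaction energy of -41.1 kcal/mol between the minima at the two ends of the path, in electronic energy at ωB97M-V/def2-TZVP//B3LYP-D3(BJ)/def2-SVP in the gas phase. The geometry's own method gives a reaction energy of -37.4 kcal/mol between the minima at the two ends of the path, in electronic energy at B3LYP-D3(BJ)/def2-SVP in the gas phase.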